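`C[C:8](C)=[N+:1]([O-:3])[O-:4].CC(C)(OC(F)(F)F)[CH:2]=[O:9]`

Take nothing here on trust, the drawing included. At the reactant end of the path there are two separate species, and C8 and C2 share no bond. The reaction as drawn is `C[C:8](C)=[N+:1]([O-:3])[O-:4].CC(C)(OC(F)(F)F)[CH:2]=[O:9]>>CC(C)(OC(F)(F)F)[C@@H:2]([C:8](C)(C)[N+:1](=[O:3])[O-:4])[O-:9]`. The step drawn here, read from left to right, is an addition of a nitronate to an aldehyde, the carbon-carbon step of the Henry reaction.

Read the left side atom by atom. In the first species C8 carries two methyl groups and is double-bonded to N1; N1 bears a positive formal charge and holds O3 and O4, each drawn with a negative formal charge. In the second species C2 carries a hydrogen, is double-bonded to O9 and is attached to a carbon with two methyl groups and an oxygen that bears the trifluoromethyl group. Now the right side. C8 and C2 are joined, O9 carries a negative formal charge, O4 keeps its negative formal charge on N1, and O3 is drawn double-bonded to N1. The methyl groups on C8 and the oxygen with its trifluoromethyl group appear unchanged. One bond forms, C8-C2, and none breaks. As drawn, C8-N1 drops to a single bond, C2-O9 drops to a single bond and N1-O3 rises to a double bond.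

Heights and distances lie outside a drawing; the calculation has to supply them. Barriers are counted from the complex of the two partners; unless something else is named they are given in electronic energy, in a conductor-like polarizable continuum model of dimethyl sulfoxide, at B3LYP-D3(BJ)/ma-def2-SVP (with p functions on hydrogen); the geometries were optimised in that medium too. By bond order is meant the Wiberg bond order in the IAO basis, by charge the IAO charge.

Look at C8 and C2. What separates them on the climb, and at what energy? At 26% of the stretch of the path in which the bonds change the electronic energy at B3LYP-D3(BJ)/ma-def2-SVP (with p functions on hydrogen) in a conductor-like polarizable continuum model of dimethyl sulfoxide is 3.2 kcal/mol above the complex of the two partners, with C8-C2 at 2.65 Å (bond order 0.09).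

The one bond to audit remains C8-C2. Where on the stretch does it reach the midpoint of its change? C8-C2 is half changed at 69% of the stretch of the path in which the bonds change.

Where does the transition state lie? The transition state is reached at 74% of that stretch. How far has the bond change come there? Judged by how far the bond change has come at the transition state, 59% (under 40% early, over 60% late), the transition state is central; the per cent of the stretch says where it lies on the way, which is another measure.

How high is that saddle point? The calculation puts it at a barrier of 7.5 kcal/mol above the complex of the two partners, in electronic energy at B3LYP-D3(BJ)/ma-def2-SVP (with p functions on hydrogen) in a conductor-like polarizable continuum model of dimethyl sulfoxide. The check at a second level returns a barrier of 8.5 kcal/mol above the complex of the two partners, in electronic energy at ωB97M-V/def2-TZVP//B3LYP-D3(BJ)/ma-def2-SVP (with p functions on hydrogen) in a conductor-like polarizable continuum model of dimethyl sulfoxide. The path has a single stage.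

Look again at C8-C2. What do its length and bond order come to at the next point? At 75% of the stretch of the path in which the bonds change the electronic energy at B3LYP-D3(BJ)/ma-def2-SVP (with p functions on hydrogen) in a conductor-like polarizable continuum model of dimethyl sulfoxide is 7.5 kcal/mol above the complex of the two partners, with C8-C2 at 1.98 Å (bond order 0.53). The path goes on beyond the point at 75% of that stretch: the energy there is still 3.4 kcal/mol above the minimum at the product end of the path. The calculation finds a reaction energy of 4.1 kcal/mol between the minima at the two ends of the path, in electronic energy at B3LYP-D3(BJ)/ma-def2-SVP (with p functions on hydrogen) in a conductor-like polarizable continuum model of dimethyl sulfoxide.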